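On the page stands `C/[N:3]=[C:7](\c1ccc(F)cc1)[N:9]=[N+:6]=[N-:8]>>C[n:3]1[c:7](-c2ccc(F)cc2)[n:9][n:6][n:8]1`. The forecaster thought that the imine nitrogen N3 would swing its lone pair onto the terminal azide nitrogen N8.

The step drawn here, read from left to right, is an azide-tetrazole ring closure. Both sides hold the same atoms, one molecule on the left and one on the right. N3 carries the methyl group, C7 carries the para-fluorophenyl group, and the chain N9, N6, N8 hangs from C7. The left side has a formal plus charge on N6 and a formal minus charge on N8; the right side has neither. The product is drawn with a five-membered ring of one carbon and four nitrogens. The one new bond is N3-N8, and it closes the ring.

How high should the climb be? The forecaster expected the azide to need to lie in the plane of the imine, on the same side as N3. It assumed that the lowest reactant minimum would have the azide rotated away from N3. The forecaster reasoned that part of the barrier would be the cost of bringing the azide round. The forecaster pictured N3 as a moderate nucleophile and N8 as a moderate electrophile. The methyl group should slightly raise the donor ability of N3. The para-fluorophenyl group should withdraw somewhat from N3. It should also stabilise the delocalised charge of the forming ring, and the forecaster judged its net effect to be small. The forecaster concluded that all this would come to one estimated barrier.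

How far apart should N3 and N8 stand at the top? The forecaster expected N3-N8 to be clearly longer than the finished ring bond. It expected the distance to be clearly shorter than the separation in the reactive conformer.

What should the transition state look like? The forecaster reasoned that the stabilisation of the new ring would arrive late. It concluded that the transition state would be central, neither very early nor very late.

Now the energies. The level is ωB97M-V/def2-TZVP//B3LYP-D3(BJ)/def2-SVP in the gas phase and the energies are given in electronic energy, unless something else is named; a barrier is counted from the reactant at its lowest located minimum. The path has a single stage. Over that path the calculation gives a barrier in electronic energy above the reactant at its lowest located minimum at ωB97M-V/def2-TZVP//B3LYP-D3(BJ)/def2-SVP in the gas phase that comes to 13.8 kcal/mol. The blind forecast of 18.0 kcal/mol for the barrier in electronic energy above the reactant at its lowest located minimum at ωB97M-V/def2-TZVP//B3LYP-D3(BJ)/def2-SVP in the gas phase lies 4.2 kcal/mol over the calculated value. The step as a whole carries a reaction energy of -23.3 kcal/mol in electronic energy between the separate, relaxed molecules of the two sides at ωB97M-V/def2-TZVP//B3LYP-D3(BJ)/def2-SVP in the gas phase.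

Next, the geometry at the top of the climb. The optimised saddle point has N3-N8 measuring 2.20 Å at the transition state. The forecast of 2.00 Å for N3-N8 is 0.20 Å shorter than the calculated value. The path finishes with N3-N8 measuring 1.35 Å at the product end of the path.

How far have the bonds come at that point? By bond order is meant the Wiberg bond order in the IAO basis, by charge the IAO charge, at B3LYP-D3(BJ)/def2-SVP. For the new bond the calculation has an N3-N8 bond order of 0.32 at the transition state. N3-N8 has made 23% of its change in bond order. Three of the other ring bonds carry a C7-N9 bond order of 1.08, an N3-C7 bond order of 1.73 and an N6-N8 bond order of 2.21. The blind forecast that the transition state would be central does not hold: this is an early transition state.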